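Look at `O=[N+]([O-])c1ccc([C:7]#[N+:3][O-:6])cc1.Cl[CH:5]=[CH2:8]>>O=[N+]([O-])c1ccc([C:7]2=[N:3][O:6][CH2:8][C@@H:5]2Cl)cc1`: which bonds have to be made, and between which atoms? You need C7-C5 and O6-C8, and those are the two bonds that form. The step drawn here, read from left to right, is a 1,3-dipolar cycloaddition of a nitrile oxide to an alkene.

Now take the left side. What is the nitrile oxide here? It is a benzene ring with a nitro group on one ring carbon and, para to that carbon, the nitrile oxide unit: the ring is bonded to C7, C7 is triple-bonded to N3, and N3 is bonded to O6. N3 carries a formal plus charge and O6 a formal minus charge. And its partner? That is chloroethene, an alkene of two carbons: C5 bears the chlorine and one hydrogen, C8 bears two hydrogens, and a double bond joins C5 and C8.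

Which bonds are gone? As drawn, no pair of bonded atoms comes apart. C5-C8 drops to a single bond, and C7-N3, triple on the left, is drawn double on the right.

What do you have on the right, then? You have one molecule, built on a five-membered ring that runs C7, N3, O6, C8, C5. N3 and O6 carry no formal charge there. C7 bears the nitrophenyl ring, and C8 is a methylene carbon bonded to O6. The chlorine stands on C5, the ring carbon next to C7, and C5 is drawn with a defined configuration.

Both levels are run on one set of geometries, from B3LYP-D3(BJ)/def2-SVP; a reaction energy is the difference between the separate, relaxed molecules of the two sides; electronic energies in the gas phase are used throughout. At B3LYP-D3(BJ)/def2-SVP this step's reaction energy is -44.1 kcal/mol; at B3LYP-D3(BJ)/def2-TZVP it is -39.5 kcal/mol, a shift of +4.6 kcal/mol. Among the 1,539 steps counted for this class, the same change of level shifts the reaction energy by +4.4 kcal/mol in the median, by +3.3 kcal/mol to +5.6 kcal/mol in eight of ten; this step, one of those counted, lies inside that span. On a further step of the class, its reaction energy at B3LYP-D3(BJ)/def2-SVP plus 4.4 kcal/mol stands for the one at B3LYP-D3(BJ)/def2-TZVP, with a margin of 1.2 kcal/mol, that span's farthest reach from its median; such a margin covers the move from one level to the other and says nothing of the error left at the second. Applied to this step, the rule turns -44.1 kcal/mol into -39.7 kcal/mol (plus 4.4 kcal/mol); the calculation at B3LYP-D3(BJ)/def2-TZVP has -39.5 kcal/mol, a gap of 0.2 kcal/mol, inside the margin. On the same geometries the more reliable ωB97M-V/def2-TZVP gives this step a reaction energy of -49.7 kcal/mol.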